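`C/[N+:7]([CH2-:6])=[CH:9]/[C:2](C)=O.CO[CH:4]=[CH2:3]>>CO[C@H:4]1[CH2:6][N:7](C)[C@H:9]([C:2](C)=O)[CH2:3]1`

`C/[N+:7]([CH2-:6])=[CH:9]/[C:2](C)=O.C[CH:4]=[CH2:3]>>C[N:7]1[CH2:6][C@@H:4](C)[CH2:3][C@@H:9]1[C:2](C)=O`

Each of the two reactions drawn here, read from left to right, is a 1,3-dipolar cycloaddition of an azomethine ylide to an alkene.

The methoxy member and the methyl member share one azomethine ylide. Its reacting chain runs from the methylene carbon C6, which carries the formal negative charge, through N7, which carries the formal positive charge and a methyl group, to C9, joined to N7 by a double bond. C9 also bears an acetyl group through its carbonyl carbon C2. Both alkenes have a terminal methylene carbon C3 doubly bonded to C4. The same two bonds form in both reactions: C9-C3 and C6-C4. None breaks. C3-C4 drops to a single bond, the carbon-nitrogen double bond at C9 becomes a single bond, and the formal charges on C6 and N7 disappear. The one group that differs stands on C4: the alkene of the methoxy member is methyl vinyl ether, with the oxygen of a methoxy group bonded to C4, and the alkene of the methyl member is propene, with a methyl group on C4. This group sits directly on an atom that gains a bond. Each product is a pyrrolidine, a saturated five-membered ring with one nitrogen. The ring runs N7, C6, C4, C3, C9, and it keeps the methyl group on N7, the acetyl group on C9 and the varied group on C4.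

Each structure is the one optimised at B3LYP-D3(BJ)/def2-SVP, whatever the level of its energy; gaps of 1.0 kcal/mol or less are left uncalled; a barrier means, for both members, the height above the separated molecules; the kind of energy and the medium stay the same throughout: electronic energy, in the gas phase. Each member's transition state is the endo one; the exo paths are not compared here.

At M06-2X/def2-TZVP one finds a barrier of 10.6 kcal/mol for the methoxy member and of 7.3 kcal/mol for the methyl member; between the two lies a gap of 3.3 kcal/mol, the methyl member being the lower.

The barriers at ωB97M-V/def2-TZVP are 10.2 kcal/mol for the methoxy member and 7.4 kcal/mol for the methyl member; between the two lies a gap of 2.8 kcal/mol, the methyl member being the lower.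

With the change of level the methoxy member's barrier moves by -0.4 kcal/mol and the methyl member's by +0.1 kcal/mol; with its sign, as the methyl member's barrier less the methoxy member's, the gap reads -3.3 kcal/mol and then -2.8 kcal/mol: a move of 0.5 kcal/mol.

For the 128 pairs counted in this class, which 141 reactions make up, a gap moves by 0.2 kcal/mol in the median where a barrier moves by 0.2 kcal/mol (sizes alone), and by 0.4 kcal/mol or less in eight pairs of ten; the order that is called at M06-2X/def2-TZVP, in 89 pairs, stands at ωB97M-V/def2-TZVP in 85, is turned round in none and is too close to call in 4; the count takes in this pair too.

With a further pair of the class in view, the gap at M06-2X/def2-TZVP carries over to ωB97M-V/def2-TZVP as it is, within 0.4 kcal/mol in eight cases of ten; a barrier by itself moves by 0.2 kcal/mol in the median, no further than a gap (0.2 kcal/mol); how true either level is lies outside these numbers.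

This pair's own move of the gap, 0.5 kcal/mol, lies beyond the 0.4 kcal/mol that covers eight cases of ten; the order of the two holds, with the methyl member the lower at M06-2X/def2-TZVP as at ωB97M-V/def2-TZVP.

How often such an estimate holds was counted on some computed cases of the class; for further cases it may hold less often.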